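`C[c:2]1[n:11][n:1][cH:5][n:8][n:4]1.COC[C:3]#[C:9]C>>COC[C:3]1=[C:9](C)[C@@:2]2(C)[N:11]=[N:1][C@@H:5]1[N:8]=[N:4]2`

`C[c:2]1[n:11][n:1][cH:5][n:8][n:4]1.CC[C:3]#[C:9]C>>CC[C:3]1=[C:9](C)[C@@:2]2(C)[N:11]=[N:1][C@@H:5]1[N:8]=[N:4]2`

Taken from left to right as drawn, each of the two reactions is a Diels-Alder reaction of an azine with an alkyne.

Same in both, the methoxymethyl member and the ethyl member: the left-hand side pairs one azine, a tetrazine bearing a methyl group, with an alkyne that has a methyl group at one end. The tetrazine ring has six atoms, four of them nitrogen. Its two carbons are C2, which holds the methyl group, and C5, which holds a hydrogen. The alkyne carbons are C3 and C9, and C9 holds the alkyne's methyl group. The right-hand side of each reaction is one bicyclic product, with C2 and C5 as bridgeheads joined by three bridges: N11-N1, N4-N8 and C9-C3. Two new bonds appear there, C2-C9 and C5-C3, and no bonded pair of atoms is separated. C9-C3 is triple on the left and double on the right. C2-N4, C2-N11, N1-C5 and N8-C5 each drop to a single bond, while N4-N8 and N11-N1 each rise to a double bond. The one group that changes is the group on C3: methoxymethyl in the methoxymethyl member, ethyl in the ethyl member. It sits directly on an atom whose bonds change, on an alkyne carbon on the left and on a ring carbon of the new C9-C3 double bond on the right, where C3 also holds the new bond to C5.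

A difference of 1.0 kcal/mol or less is too close to call; above that, the lower reaction energy is the more negative or less positive one; both reaction energies are defined alike: the difference between the separate, relaxed molecules of the two sides, with the left-hand side subtracted; the four reaction energies are electronic energies, computed for the gas phase; reactants and products keep the structures optimised at B3LYP-D3(BJ)/def2-SVP, at whichever level their energy is computed.

At B3LYP/def2-SVP the reaction energy of the methoxymethyl member is -29.2 kcal/mol and that of the ethyl member -27.0 kcal/mol; the difference comes to 2.2 kcal/mol, and the lower value belongs to the methoxymethyl member.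

For the reaction energy at B3LYP-D3(BJ)/def2-SVP the calculation returns -40.2 kcal/mol for the methoxymethyl member and -37.5 kcal/mol for the ethyl member; the methoxymethyl member's reaction energy is the lower of the two, by 2.7 kcal/mol.

The difference, the ethyl member's reaction energy less the methoxymethyl member's, is itself a reaction energy: that of a formal exchange, the ethyl member's reaction run forwards and the methoxymethyl member's run backwards.

Between B3LYP/def2-SVP and B3LYP-D3(BJ)/def2-SVP the shifts in reaction energy are -11.0 kcal/mol for the methoxymethyl member, -10.5 kcal/mol for the ethyl member; the difference was +2.2 kcal/mol and becomes +2.7 kcal/mol: a change of 0.5 kcal/mol.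

Within the class (100 counted pairs from 84 reactions), by size, reaction energies shift by 8.2 kcal/mol in the median and differences change by 0.9 kcal/mol; eight in ten differences change by no more than 2.0 kcal/mol; for the 85 pairs that can be ranked at B3LYP/def2-SVP, the ranking at B3LYP-D3(BJ)/def2-SVP is the same in 81, reversed in none and too close to call in 4; the pairs counted for the class include this pair.

Given a further pair from this class, no correction is applied: the difference at B3LYP/def2-SVP is taken over at B3LYP-D3(BJ)/def2-SVP, and eight times out of ten that misses by 2.0 kcal/mol or less; in 81 of the 85 ranked pairs the lower member stays the same; for a single reaction energy the median shift is 8.2 kcal/mol: at least twice a difference's 0.9 kcal/mol; the counts compare one setting with the other and give no verdict on either level.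

This pair's own difference changes by 0.5 kcal/mol between the two settings, within the rule's 2.0 kcal/mol; the ranking is the same both times: the methoxymethyl member lies lower at B3LYP/def2-SVP and at B3LYP-D3(BJ)/def2-SVP.

How often such an estimate holds was counted on some computed cases of the class; for further cases it may hold less often.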